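Let us read the groups off the board, starting from the reaction as drawn: `C[C:1](C)=[N+:5]=[N-:8].O=[C:6](O)[OH:3]>>C[C:1](C)(/[N:5]=[N:8]\[C:6](=O)O)[OH:3]`. On the left we see two methyl groups on C1, and C1 ends in a chain of two nitrogens, N5 and then the terminal N8. On C6 we find a doubly bonded oxygen and two hydroxyl groups, and O3 is the oxygen of one of those hydroxyl groups. Partner A is `C[C:1](C)=[N+:5]=[N-:8]`, which bears C1, N5 and N8, and partner B is `O=[C:6](O)[OH:3]`, which bears O3 and C6. On the right, C1 still holds both methyl groups, and it also holds N5 and O3, now a hydroxyl oxygen. N8 now carries C6, which keeps its doubly bonded oxygen and one hydroxyl group. So we can list the changes: C6-N8 forms, C1-O3 forms, C6-O3 breaks and C1-N5 drops to a single bond.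

Before any numbers, let us walk through a blind forecast. The forecaster thought that C6 should be electrophilic between its two hydroxyl groups. The forecaster reasoned that N8 would add to C6 and pull C1 toward an electrophilic state. Only then should C1 accept O3. The forecaster expected the two methyl groups on C1 to ease the delivery of O3. C6-O3 should therefore be stretched at the saddle point, and C1-O3 should still be long. The forecaster concluded that the breaking bond C6-O3 would be further along than the forming bond C1-O3. For the barrier, the forecaster argued that C1-N5 must rehybridise and that charge spread across the fragments would keep the cost in check.

Now we turn to the saddle point itself. Bond orders are Wiberg bond orders in the IAO basis and charges are IAO charges, at B3LYP-D3(BJ)/def2-SVP. The optimised structure has 1.59 Å for C6-N8 and 2.06 Å for C1-O3 and 1.52 Å for C6-O3 at the transition state. The forecast of 2.10 Å for C1-O3 is 0.04 Å longer than the calculated value and counts as a hit. The forecast of 1.85 Å for C6-O3 is 0.33 Å longer than the calculated value.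

How far has each bond come? C6-N8 stands at 71% of its change in bond order, while C1-O3 stands at 29% of its change in bond order. C6-O3 stands at 32% of its change in bond order. The blind forecast that C6-O3 would be further along than C1-O3 at the transition state stays open: the calculation does not settle it. Tracing the path, we find that along the path C6-N8 changes before C6-O3, and along the path C1-O3 and C6-O3 change together. The path runs in one stage, and the saddle point is central.

Which partner gives electrons on the way up? Partner A has given up 0.35 e of charge at the transition state, and partner B has taken up 0.35 e of charge at the transition state. The frontier orbitals speak to the same question: the gap from the HOMO of partner B to the LUMO of partner A at B3LYP-D3(BJ)/def2-SVP, 7.1 eV, is larger than the gap from the HOMO of partner A to the LUMO of partner B at B3LYP-D3(BJ)/def2-SVP, 6.3 eV.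

We can now ask how high the climb is. Energies are given in electronic energy at M06-2X/def2-TZVP//B3LYP-D3(BJ)/def2-SVP in the gas phase, unless something else is named, and a barrier is counted from the separated molecules. The calculation gives a barrier in electronic energy above the separated molecules at M06-2X/def2-TZVP//B3LYP-D3(BJ)/def2-SVP in the gas phase that comes to 48.5 kcal/mol. The blind forecast of 48.0 kcal/mol for the barrier in electronic energy above the separated molecules at M06-2X/def2-TZVP//B3LYP-D3(BJ)/def2-SVP in the gas phase lies 0.5 kcal/mol under the calculated value and counts as a hit.

The remaining item on our board is what it costs to bend each partner into shape, and what the two partners win back from each other. The 39.1 kcal/mol of electronic energy to distort partner A, the 47.5 kcal/mol of electronic energy to distort partner B and the electronic interaction energy of -41.3 kcal/mol between them add up to the barrier of 45.3 kcal/mol in electronic energy above the separated molecules at B3LYP-D3(BJ)/def2-SVP in the gas phase.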